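`C=[CH:8][OH:2].N/[CH:7]=[CH:4]\O`

How much does the barrier of this step depend on the level of theory I pick?

Start with the ring of four atoms at the saddle point: C4, C7, O2 and C8, the ring in which the bonds change. Look first at the two molecules that meet there. `C=[CH:8][OH:2]` carries its hydroxy oxygen O2 on C8, and `N/[CH:7]=[CH:4]\O` has C4 and C7 joined by a double bond, with a hydroxy group on C4 and an amino group on C7. Now read the changes off the drawings: C4-C8 forms, C7-O2 forms, C8-O2 breaks, and C4-C7 drops to a single bond. The product is `C=[CH:8][CH:4](O)[CH:7](N)[OH:2]`. In it C7 bears the amino group and O2, while C4 bears its hydroxy group and C8, which keeps its double bond to the methylene end.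

The saddle point and the minima on both sides were optimised at B3LYP-D3(BJ)/def2-SVP, and every other level is a single point on those structures. That leaves two questions for you. How high is the barrier at each level? And by how much does each level differ from the level of the structures?

Take the heights first. For what comes next, barriers are counted from the separated molecules; unless something else is named they are given in electronic energy, in the gas phase, at B3LYP-D3(BJ)/def2-SVP. The starting value for this step is a barrier in electronic energy above the separated molecules at B3LYP-D3(BJ)/def2-SVP in the gas phase that comes to 46.6 kcal/mol.

Now the single points, one functional after another. Removing the dispersion term leaves a barrier in electronic energy above the separated molecules at B3LYP/def2-SVP//B3LYP-D3(BJ)/def2-SVP in the gas phase that comes to 51.4 kcal/mol. A change of both functional and basis set brings a barrier in electronic energy above the separated molecules at M06-2X/def2-TZVP//B3LYP-D3(BJ)/def2-SVP in the gas phase that comes to 51.8 kcal/mol. In that same basis set, one further functional gives a barrier in electronic energy above the separated molecules at ωB97M-V/def2-TZVP//B3LYP-D3(BJ)/def2-SVP in the gas phase that comes to 48.9 kcal/mol.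

That answers your first question, and the shifts come next, in the same order. Begin with the pair that shares a basis set: at B3LYP-D3(BJ)/def2-SVP, in electronic energy, the D3(BJ) dispersion term lowers the barrier, counted from the separated molecules, by 4.8 kcal/mol.

Then comes the first of the two levels with the other basis set. Going from B3LYP-D3(BJ)/def2-SVP to M06-2X/def2-TZVP//B3LYP-D3(BJ)/def2-SVP, in electronic energy in the gas phase, raises the barrier, counted from the separated molecules, by 5.2 kcal/mol.

One single point remains. Going from B3LYP-D3(BJ)/def2-SVP to ωB97M-V/def2-TZVP//B3LYP-D3(BJ)/def2-SVP, in electronic energy in the gas phase, raises the barrier, counted from the separated molecules, by 2.3 kcal/mol.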